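Which bonds have to be made and broken here? Take the step as drawn, `Cc1ccc(C[S@H+:1][SiH2-:7])cc1>>Cc1ccc(C[S:1][SiH3:7])cc1`. Si7-H1 forms and S1-H1 breaks. As drawn, from left to right, this step is a shift of a hydrogen from sulfur to silicon in the Lewis adduct of a silylene with a single thiol molecule, the second half of the insertion into the S-H bond, computed in the gas phase.

Read the two sides slowly with me. On the left, H1 stands on S1, S1 carries a formal plus charge and Si7 carries a formal minus charge. On the right, the former H1 stands on Si7 and neither atom carries a formal charge. The ring, its methyl group and its methylene link are drawn alike on both sides. You are watching one hydrogen travel between two atoms that are bonded to each other at both ends of the step.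

What is open? How high does the saddle point of this shift stand? From which minimum do you count it? What happens to the number when you keep the geometries and swap the energy method? And what does a continuum of solvent do to it? You will meet several numbers for one and the same saddle point, and each of them is correct.

You need a convention before any of them. Energies are given in electronic energy at ωB97M-V/def2-TZVP//B3LYP-D3(BJ)/def2-SVP in the gas phase and a barrier is counted from the reactant at its lowest located minimum, unless something else is named. How high, then? For this saddle point the calculation gives a barrier of 19.6 kcal/mol at ωB97M-V/def2-TZVP//B3LYP-D3(BJ)/def2-SVP in the gas phase, in electronic energy, above the reactant at its lowest located minimum.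

From where do you count? You have a second place to stand, because the minimum at the reactant end of the path is a starting point of its own. The same saddle point then shows a barrier of 18.6 kcal/mol at ωB97M-V/def2-TZVP//B3LYP-D3(BJ)/def2-SVP in the gas phase, in electronic energy, above the minimum at the reactant end of the path.

Now hold the structures still and change only the energy method. With the saddle point and the minima on both sides kept as optimised at B3LYP-D3(BJ)/def2-SVP, the barrier in electronic energy above the reactant at its lowest located minimum in the gas phase comes to 16.1 kcal/mol at B3LYP-D3(BJ)/def2-SVP, 18.2 kcal/mol at B3LYP/6-31G(d), 17.6 kcal/mol at M06-2X/6-311+G(d,p), 17.1 kcal/mol at PBE0-D3(BJ)/def2-TZVP and 19.6 kcal/mol at ωB97M-V/def2-TZVP. What does a change of method amount to, step by step? Take two of them. From B3LYP-D3(BJ)/def2-SVP to B3LYP/6-31G(d)//B3LYP-D3(BJ)/def2-SVP the barrier, counted from the reactant at its lowest located minimum, rises by 2.1 kcal/mol; both barriers are in electronic energy in the gas phase. From B3LYP-D3(BJ)/def2-SVP to M06-2X/6-311+G(d,p)//B3LYP-D3(BJ)/def2-SVP the barrier, counted from the reactant at its lowest located minimum, rises by 1.5 kcal/mol; both barriers are in electronic energy in the gas phase.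

Last comes the surrounding medium, with two continuum models for each of two solvents. Take one solvent at a time. Going from the gas phase to a conductor-like polarizable continuum model of acetonitrile at B3LYP-D3(BJ)/def2-SVP, in electronic energy, raises the barrier, counted from the reactant at its lowest located minimum, by 4.4 kcal/mol. Going from the gas phase to the SMD (solvation model based on density) continuum model of acetonitrile at B3LYP-D3(BJ)/def2-SVP, in electronic energy, raises the barrier, counted from the reactant at its lowest located minimum, by 4.1 kcal/mol. Now the second solvent. Going from the gas phase to a conductor-like polarizable continuum model of toluene at B3LYP-D3(BJ)/def2-SVP, in electronic energy, raises the barrier, counted from the reactant at its lowest located minimum, by 2.3 kcal/mol. Going from the gas phase to the SMD (solvation model based on density) continuum model of toluene at B3LYP-D3(BJ)/def2-SVP, in electronic energy, raises the barrier, counted from the reactant at its lowest located minimum, by 1.7 kcal/mol.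

Where does the step lead? The step has a reaction energy of -46.3 kcal/mol at ωB97M-V/def2-TZVP//B3LYP-D3(BJ)/def2-SVP in the gas phase, in electronic energy, between the minima at the two ends of the path. The step also shows a reaction energy of -44.8 kcal/mol at B3LYP-D3(BJ)/def2-SVP in the gas phase, in electronic energy, between the minima at the two ends of the path.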